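Exam question: trace the step `C[S@@:9]([CH2:2][CH:8]=[CH2:3])=[N:7]S(=O)(=O)c1ccc([N+](=O)[O-])cc1>>C[S:9][N:7](S(=O)(=O)c1ccc([N+](=O)[O-])cc1)[CH2:3][CH:8]=[CH2:2]` along its path, and say where the transition state lies and how the bonds that change relate to each other.

Answer: S9 is the sulfur atom at the centre of the reactant. It carries a methyl group, the allyl chain through its methylene carbon C2, and a double bond to N7. N7 carries a sulfonyl group, and that group bears a benzene ring with a nitro group at the opposite ring position. The allyl chain runs from C2 through C8 to the terminal methylene carbon C3, with its double bond drawn between C8 and C3. In the product the same chain hangs on N7 through C3, and its double bond lies between C8 and C2. The methyl group stays on S9 and the sulfonyl group stays on N7, and S9 and N7 remain joined by a single bond.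

One bond forms, C3-N7, and one breaks, C2-S9. C3-C8 drops to a single bond, and C8-C2 rises to a double bond. The step drawn here, read from left to right, is a [2,3] rearrangement of an allyl sulfilimine to an N-allyl sulfenamide.

Unless something else is named, an energy here is an electronic energy at B3LYP-D3(BJ)/def2-SVP in the gas phase and a barrier is counted from the minimum at the reactant end of the path. Charges are IAO charges and bond orders are Wiberg bond orders in the IAO basis.

The atoms to watch are C3 and N7 on one side, and C2 and S9 on the other. In the calculation, at 3% of the stretch of the path in which the bonds change, the electronic energy at B3LYP-D3(BJ)/def2-SVP in the gas phase is 3.3 kcal/mol above the minimum at the reactant end of the path, with C3-N7 at 2.78 Å (bond order 0.05), C2-S9 at 1.98 Å (0.74).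

Where does the transition state lie? The transition state comes at 40% of the stretch of the path in which the bonds change. Judged by how far the bond changes have come at the transition state, 37% on average (under 40% early, over 60% late), the transition state is early; the per cent of the stretch says where it lies on the way, which is another measure.

How high does it stand? The climb comes out as an 8.4 kcal/mol barrier at B3LYP-D3(BJ)/def2-SVP in the gas phase, in electronic energy, above the minimum at the reactant end of the path. Beside it stands an 18.5 kcal/mol barrier at ωB97M-V/def2-TZVP//B3LYP-D3(BJ)/def2-SVP in the gas phase, in electronic energy, above the minimum at the reactant end of the path.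

How far apart are C3 and N7, and C2 and S9, at the transition state? At 40% of the stretch of the path in which the bonds change, the electronic energy at B3LYP-D3(BJ)/def2-SVP in the gas phase is 8.4 kcal/mol above the minimum at the reactant end of the path, with C3-N7 at 2.37 Å (bond order 0.25), C2-S9 at 2.40 Å (0.41).

Which of the two bonds has come further at that point? C2-S9 is further along than C3-N7 at the transition state.

Do C2-S9 and C3-N7 change together or one after the other? Along the path C2-S9 changes before C3-N7. C2-S9 is half changed at 41% of the stretch of the path in which the bonds change, and C3-N7 is half changed at 63% of that stretch.

Turn again to the atom pairs C3 with N7 and C2 with S9. At 97% of the stretch of the path in which the bonds change, the electronic energy at B3LYP-D3(BJ)/def2-SVP in the gas phase is 13.0 kcal/mol below the minimum at the reactant end of the path, with C3-N7 at 1.57 Å (bond order 0.89), C2-S9 at 2.85 Å (0.04). From the point at 97% of that stretch the energy has 16.0 kcal/mol yet to fall to the minimum at the product end of the path. The calculation has a -29.0 kcal/mol reaction energy at B3LYP-D3(BJ)/def2-SVP in the gas phase, in electronic energy, between the minima at the two ends of the path. The def2-SVP basis is too small for the bonds of oxidised sulfur. With the geometries unchanged, a better level, ωB97M-V/def2-TZVP, gives this step a reaction energy of -21.1 kcal/mol.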